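`C[O-:8].C[CH:4](C)[F:5]`

Two bonds change in this step: O8-C4 forms, and C4-F5 breaks. The oxygen O8 belongs to the anion `C[O-]` and carries the formal negative charge. The carbon C4 sits in `C[CH:4](C)[F:5]`, where it holds two methyl groups, one hydrogen and the fluorine F5. On the product side stand the ether `COC(C)C` and the free anion `[F-]`, so the charge has passed from oxygen to fluorine.

How high is the saddle point between the two sides? A height needs a convention, and here barriers are counted from the separated molecules; the geometries were optimised in that medium too; unless something else is named they are given in electronic energy, in a conductor-like polarizable continuum model of acetonitrile, at ωB97M-V/def2-TZVP//B3LYP-D3(BJ)/ma-def2-SVP (with p functions on hydrogen).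

What does that convention give for this step? The calculation finds a barrier in electronic energy above the separated molecules at ωB97M-V/def2-TZVP//B3LYP-D3(BJ)/ma-def2-SVP (with p functions on hydrogen) in a conductor-like polarizable continuum model of acetonitrile that comes to 18.5 kcal/mol.

From where else can the climb be counted? Two partners that come together offer a second place to start the count. For the same saddle point the result is then a barrier in electronic energy above the complex of the two partners at ωB97M-V/def2-TZVP//B3LYP-D3(BJ)/ma-def2-SVP (with p functions on hydrogen) in a conductor-like polarizable continuum model of acetonitrile that comes to 21.6 kcal/mol.

How far apart do the two starting points lie at the geometry's own level? There, counted from the complex of the two partners the barrier in electronic energy at B3LYP-D3(BJ)/ma-def2-SVP (with p functions on hydrogen) in a conductor-like polarizable continuum model of acetonitrile is 1.6 kcal/mol higher than counted from the separated molecules. Keep basis-set superposition in mind: with a double-zeta basis, partners that sit close use each other's basis functions, so the complex and the saddle point both come out a few kcal/mol too low relative to the separated molecules.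

What do other levels of theory make of the same geometries? Nothing in the structures is moved for this; only the energy is evaluated anew. Set side by side, with the saddle point and the minima on both sides kept as optimised at B3LYP-D3(BJ)/ma-def2-SVP (with p functions on hydrogen), the barrier in electronic energy above the separated molecules in a conductor-like polarizable continuum model of acetonitrile comes to 17.7 kcal/mol at B3LYP-D3(BJ)/ma-def2-SVP (with p functions on hydrogen), 21.6 kcal/mol at M06-2X/def2-TZVP, 20.7 kcal/mol at ωB97X-D/def2-TZVP and 18.5 kcal/mol at ωB97M-V/def2-TZVP.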